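How far apart do the two sides of this step lie, and what has to change in the drawing to get from one to the other?

Start with what sits at the reacting atoms in the step as drawn, `Brc1ccc([C:7]2=[CH:1][CH2:3][N:8]=[N:6][CH2:9]2)cc1>>Brc1ccc([C:7]([CH:1]=[CH2:3])=[CH2:9])cc1.[N:8]#[N:6]`. As drawn, from left to right, this step is a retro-Diels-Alder loss of dinitrogen from a 3,6-dihydropyridazine to a diene.

The reactant is a six-membered ring of four carbons and two nitrogens, with a para-bromophenyl group on one ring carbon. That carbon is C7, and the ring's carbon-carbon double bond runs from C7 to C1. C9 is a methylene carbon directly beside C7, and C3 is a methylene carbon beside C1, which carries one hydrogen. C3 is bonded to N8 and C9 to N6, and a double bond joins N6 and N8.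

Two bonds break: C3-N8 and C9-N6. The ring opens at both of them, and the product side holds two molecules. One is dinitrogen, in which N6-N8 rises to a triple bond. The other is the open-chain diene, its four carbons running C9, C7, C1, C3. In it, C7-C9 rises to a double bond, C3-C1 rises to a double bond, and C1-C7 drops to a single bond. C3 and C9 are now the two methylene ends of the chain. No atoms that were apart in the reactant become bonded.

Geometries, harmonic frequencies and energies are all computed at B3LYP-D3(BJ)/def2-SVP in the gas phase; the two reaction energies told here are taken between the separate, relaxed molecules of the two sides, as the product side's energy less the reactant side's; in this class one molecule becomes two. In electronic energy the reaction energy is -29.7 kcal/mol, with zero-point energy -33.9 kcal/mol: this step's correction comes to -4.2 kcal/mol. The correction is a change in zero-point energy, the energy that every vibration keeps even at absolute zero: one molecule ends as two, so some vibrations have turned into free motion, and the product side holds less zero-point energy. Whatever the class, over 8,144 computed steps in which one molecule becomes two, the largest with 24 non-hydrogen atoms, the median correction is -3.8 kcal/mol, four in five from -5.0 kcal/mol to -2.4 kcal/mol; so a step of no known class is estimated by its electronic reaction energy less 3.8 kcal/mol, with 1.4 kcal/mol as the margin. Narrowed to this class (345 counted steps) the median correction is -4.0 kcal/mol and four in five fall between -4.3 kcal/mol and -3.7 kcal/mol; the step told here stands inside that range. On a further step of the class the estimate of the reaction energy with zero-point energy is its electronic reaction energy less 4.0 kcal/mol, give or take 0.3 kcal/mol, that range's farthest reach from its median; a margin here is on the correction alone, not on the reaction energy's own accuracy. The coarser rule, worked on this step, gives -33.5 kcal/mol where the calculation has -33.9 kcal/mol: 0.4 kcal/mol apart, inside the coarser rule's margin of 1.4 kcal/mol. By the class's median, -29.7 kcal/mol less 4.0 kcal/mol, the estimate for this step is -33.7 kcal/mol: a gap of 0.2 kcal/mol to the computed -33.9 kcal/mol, inside the class's margin of 0.3 kcal/mol; on this step the class's rule is the closer of the two. This step's electronic reaction energy is better taken from ωB97M-V/def2-TZVP, which on the same geometries gives -35.5 kcal/mol.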